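Begin at the reactant end of the path, where every bond still stands as drawn: `CO[C@@H]1[C@@H]([N+](=O)[O-])[C@H:9]2[CH:8]=[CH:1][C@@H:3]1[C:4](=O)[O:5]2`. Take nothing on trust and read the drawing atom by atom. The skeleton is a six-membered carbon ring, spanned by a two-atom ester bridge. C3 and C9 are the bridgeheads. C3 carries the carbonyl carbon C4, C9 carries the ring oxygen O5, and C4 and O5 are joined to each other. Two further routes link the bridgeheads through the ring: one runs through C1 and C8, which share the double bond, the other through the carbon with the methoxy group and the carbon with the nitro group. The methoxy group stands next to C3, the nitro group next to C9.

The reaction as drawn is `CO[C@@H]1[C@@H]([N+](=O)[O-])[C@H:9]2[CH:8]=[CH:1][C@@H:3]1[C:4](=O)[O:5]2>>O=[C:4]=[O:5].CO[C@@H]1[C@@H]([N+](=O)[O-])[CH:9]=[CH:8][CH:1]=[CH:3]1`. As drawn, from left to right, this step is a retro-Diels-Alder loss of carbon dioxide from the bicyclic adduct of a 2-pyrone and an alkene.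

Two bonds break, C3-C4 and C9-O5. C1-C8 drops to a single bond, C3-C1 and C8-C9 each rise to a double bond, and O5-C4 rises to a double bond in the carbon dioxide that leaves. The carbon ring keeps its methoxy and nitro groups.

A drawing stops at connectivity; for numbers one turns to the calculation. What follows is electronic energy at B3LYP-D3(BJ)/def2-SVP in the gas phase wherever nothing else is named, with each barrier counted from the minimum at the reactant end of the path. The bond orders are of Wiberg's kind, in the IAO basis.

Now look hard at the two bonds that have to go. How long are C3-C4 and C9-O5 close to the reactant end, and what order do they carry? At 1% of the stretch of the path in which the bonds change the electronic energy at B3LYP-D3(BJ)/def2-SVP in the gas phase is 9.4 kcal/mol above the minimum at the reactant end of the path, with C3-C4 at 1.53 Å (bond order 0.92), C9-O5 at 1.61 Å (0.83).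

A sceptic wants the saddle point pinned down, in place and in height. Where does the transition state lie? The transition state is reached at 50% of the stretch of the path in which the bonds change. How high does it stand? The calculation gives a barrier of 32.0 kcal/mol at B3LYP-D3(BJ)/def2-SVP in the gas phase, in electronic energy, above the minimum at the reactant end of the path. Beside it stands a barrier of 39.6 kcal/mol at ωB97M-V/def2-TZVP//B3LYP-D3(BJ)/def2-SVP in the gas phase, in electronic energy, above the minimum at the reactant end of the path.

How far have the two breaking bonds travelled by then? The two breaking bonds have made 53% of their change in bond order at the transition state, on average: by that measure (under 40% early, over 60% late) it is central; where it lies on the way, in per cent of the stretch, is another measure. Which of the two has moved further at that saddle point? C9-O5 is further along than C3-C4 at the transition state. And over the whole stretch, do C3-C4 and C9-O5 change together, or one after the other? Along the path C3-C4 lags behind C9-O5. At which places is each of them half changed? C9-O5 is half changed at 38% of the stretch of the path in which the bonds change, and C3-C4 is half changed at 58% of that stretch. Along the path the bonds change in one stage.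

What is left of C3-C4 and C9-O5 past the saddle point? At 95% of the stretch of the path in which the bonds change the electronic energy at B3LYP-D3(BJ)/def2-SVP in the gas phase is 12.6 kcal/mol above the minimum at the reactant end of the path, with C3-C4 at 2.34 Å (bond order 0.09), C9-O5 at 2.44 Å (0.03). Careful here: the point at 95% of that stretch is not the path's end: its energy stands 23.0 kcal/mol above the minimum at the product end of the path. For the whole step, the calculation finds a reaction energy of -10.4 kcal/mol at B3LYP-D3(BJ)/def2-SVP in the gas phase, in electronic energy, between the minima at the two ends of the path.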